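Two bonds have to be made in `O=C[C:5]([CH:1]=[C:8]=[O:10])=[O:3].C[CH:7]=[O:4]>>C[C@H:7]1[O:3][C:5](C=O)=[CH:1][C:8](=[O:10])[O:4]1`: O3-C7 and C8-O4. No bond breaks as drawn; C7-O4 drops to a single bond, O3-C5 drops to a single bond and C1-C8 drops to a single bond, while C5-C1 rises to a double bond. The product `C[C@@H]1OC(=O)C=C(C=O)O1` holds a six-membered ring.

The step drawn here, read from left to right, is a [4+2] cycloaddition of an alpha-oxoketene with a carbonyl compound to a 1,3-dioxin-4-one.

What has to be known before anyone quotes a height for the saddle point of this step? Which kind of energy is meant? From which zero is it counted? Does the choice change the number at all?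

The convention comes first: what follows is electronic energy at ωB97M-V/def2-TZVP on geometries from B3LYP-D3(BJ)/def2-SVP in the gas phase wherever nothing else is named, with each barrier counted from the separated molecules. On that footing the calculation gives a 2.9 kcal/mol barrier in electronic energy above the separated molecules at ωB97M-V/def2-TZVP//B3LYP-D3(BJ)/def2-SVP in the gas phase.

Is the bare electronic energy enough for a sceptic? The vibrations have to be brought in, and the question is what each further term does. With zero-point energy included, the saddle point carries a 4.9 kcal/mol barrier in electronic energy with zero-point energy above the separated molecules at ωB97M-V/def2-TZVP//B3LYP-D3(BJ)/def2-SVP in the gas phase. And in enthalpy? Here the computed height is a 4.2 kcal/mol barrier in enthalpy above the separated molecules at ωB97M-V/def2-TZVP//B3LYP-D3(BJ)/def2-SVP in the gas phase.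

What about free energy, the quantity with the thermal terms in full? The harmonic treatment brings a 16.9 kcal/mol barrier in free energy (harmonic, 1 atm) above the separated molecules at ωB97M-V/def2-TZVP//B3LYP-D3(BJ)/def2-SVP in the gas phase. Does the handling of the low modes matter? The calculation reports a 17.4 kcal/mol barrier in free energy (low modes after Grimme, 1 atm) above the separated molecules at ωB97M-V/def2-TZVP//B3LYP-D3(BJ)/def2-SVP in the gas phase.

One more choice remains open. For dissolved molecules the standard state is the reference concentration at which each species is taken when its free energy is quoted, a fixed molarity in place of a fixed gas pressure. On that reference the harmonic treatment comes to a 15.0 kcal/mol barrier in free energy (harmonic, 1 M) above the separated molecules at ωB97M-V/def2-TZVP//B3LYP-D3(BJ)/def2-SVP in the gas phase. The low-mode treatment comes to a 15.5 kcal/mol barrier in free energy (low modes after Grimme, 1 M) above the separated molecules at ωB97M-V/def2-TZVP//B3LYP-D3(BJ)/def2-SVP in the gas phase.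

So far the count has started from the separated molecules. What about the complex of the two partners, the minimum at the reactant end of the path? Counted from there, the saddle point stands at a 7.0 kcal/mol barrier in electronic energy above the complex of the two partners at ωB97M-V/def2-TZVP//B3LYP-D3(BJ)/def2-SVP in the gas phase. The harmonic free energy on the molar reference, from that same complex, is a 10.5 kcal/mol barrier in free energy (harmonic, 1 M) above the complex of the two partners at ωB97M-V/def2-TZVP//B3LYP-D3(BJ)/def2-SVP in the gas phase.

How far apart do the two zeros lie? Counted from the complex of the two partners the barrier in electronic energy at B3LYP-D3(BJ)/def2-SVP in the gas phase is 5.9 kcal/mol higher than counted from the separated molecules. The depth of the complex is no sharp number here: in a double-zeta basis close partners borrow each other's basis functions, and that lowers both the complex and the transition state by a few kcal/mol against the separated molecules.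

Where does the step lead? The step carries a -25.1 kcal/mol reaction energy in electronic energy between the minima at the two ends of the path at B3LYP-D3(BJ)/def2-SVP in the gas phase. It also carries a -25.9 kcal/mol reaction energy in electronic energy between the minima at the two ends of the path at ωB97M-V/def2-TZVP//B3LYP-D3(BJ)/def2-SVP in the gas phase.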